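`CC(C)/[CH:2]=[S+:3]/[O-:9].CS(=O)(=O)/[CH:4]=[CH:1]/C>>CC(C)[C@H:2]1[S:3][O:9][C@H:4](S(C)(=O)=O)[C@H:1]1C`

`CC(C)/[CH:2]=[S+:3]/[O-:9].C/[CH:1]=[CH:4]/C=O>>CC(C)[C@@H:2]1[S:3][O:9][C@@H:4](C=O)[C@@H:1]1C`

The two reactions drawn here belong to one class: read from left to right, each is a 1,3-dipolar cycloaddition of a sulfine (a thiocarbonyl oxide) to an alkene.

The single change between the two structures is the group on C4 of the alkene: the methylsulfonyl member bears a methylsulfonyl group there, joined through its sulfur, and the formyl member bears a formyl group, joined through its carbonyl carbon. The sulfine is the same molecule in both reactions: C2 carries an isopropyl group and one hydrogen and is doubly bonded to S3, which bears a formal positive charge, and S3 is singly bonded to O9, which bears a formal negative charge. In each alkene, C1 and C4 are doubly bonded, C1 carries a methyl group, and this methyl group stands trans to the group on C4 across the double bond. In both members two bonds form, C2-C1 and O9-C4, and no bond breaks; C2-S3 drops to a single bond, and C1-C4 drops to a single bond. The varied group thus sits directly on a reacting atom, C4, the atom that gains the bond to O9. Each product is a saturated five-membered ring of C2, S3, O9, C4 and C1 with no formal charges, bearing the isopropyl group on C2 and the methyl group on C1.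

Both members' barriers are counted from the separated molecules; the barriers are given in electronic energy, all of them at B3LYP-D3(BJ)/def2-SVP; gaps of 1.0 kcal/mol or less are left uncalled; both media use one set of geometries, optimised in the gas phase. In the gas phase, the methylsulfonyl member has a barrier of 3.3 kcal/mol and the formyl member one of 7.0 kcal/mol: the two lie 3.7 kcal/mol apart, and the methylsulfonyl member has the lower barrier. In a conductor-like polarizable continuum model of toluene the barrier is 6.2 kcal/mol for the methylsulfonyl member and 9.0 kcal/mol for the formyl member: the methylsulfonyl member has the lower barrier, by 2.8 kcal/mol. Going from the gas phase to the conductor-like model of toluene, the barrier of the methylsulfonyl member moves by +2.9 kcal/mol, that of the formyl member by +2.0 kcal/mol; the formyl member's barrier less the methylsulfonyl member's makes a gap of +3.7 kcal/mol before the change and of +2.8 kcal/mol after, a move of 0.9 kcal/mol. Taking the counted pairs of the class together, 436 pairs of 356 reactions, 1.2 kcal/mol is the median size of a barrier's move and 0.3 kcal/mol that of a gap's; eight of ten gaps move by 0.6 kcal/mol or less; counted over the 297 pairs whose gap is called in the gas phase: the same order in the conductor-like model of toluene in 272, the other order in none, too close to call in 25; this pair is among those counted. When a further pair of the class is taken up, the gap in the gas phase stands for the gap in the conductor-like model of toluene, give or take 0.6 kcal/mol in eight cases of ten; a single barrier is another matter: its median move, 1.2 kcal/mol, is at least twice the gap's, 0.3 kcal/mol; what is counted is what the change of medium does to a pair's gap, not the error of the continuum model. With 0.9 kcal/mol, the move of this pair's gap lies beyond the allowance of 0.6 kcal/mol; and the order stands: the lower barrier is the methylsulfonyl member's in the gas phase and in the conductor-like model of toluene.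

How often such an estimate holds was counted on some computed cases of the class; for further cases it may hold less often.

Oxidised sulfur needs a larger basis than def2-SVP. B3LYP-D3(BJ)/def2-SVP puts the gas-phase barriers too low: on the same geometries ωB97M-V/def2-TZVP gives 17.9 kcal/mol for the methylsulfonyl member and 19.5 kcal/mol for the formyl member. In toluene, by the same solvent shifts as above, they become 20.8 kcal/mol for the methylsulfonyl member and 21.5 kcal/mol for the formyl member, so there the two barriers are too close to rank.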